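In `C=C/[C:2](O[Si](C)(C)C)=[CH:6]\[CH:3]=[CH:9]/[CH3:8]>>C=C[C@H:2](O[Si](C)(C)C)/[CH:6]=[CH:3]\[CH:9]=[CH2:8]`, the bond to be made is H8-C2 and the bond to be broken is H8-C8. H8 starts on C8, the methyl carbon at one end of a chain of five carbons, C8, C9, C3, C6 and C2, and it arrives on C2 at the other end. Along that chain the double bonds change places: C8-C9 rises to a double bond and C3-C6 rises to a double bond, while C9-C3 and C6-C2 each drop to a single bond. C2 keeps its vinyl group and its oxygen, which carries the trimethylsilyl group, and in the product it bears the former H8 as well. As drawn, from left to right, this step is a [1,5]-sigmatropic hydrogen shift.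

The saddle point of this shift and the minima on both sides were optimised at B3LYP-D3(BJ)/def2-SVP. Every other level enters as a single point on those structures. How high is the barrier at the level of the geometries? What does each single point give for it? And how far does each figure stand from the one at the geometry's own level?

To fix the terms, what follows is electronic energy at B3LYP-D3(BJ)/def2-SVP in the gas phase wherever nothing else is named, with each barrier counted from the reactant at its lowest located minimum. H8, passing from C8 to C2, meets a 42.2 kcal/mol barrier in electronic energy above the reactant at its lowest located minimum at B3LYP-D3(BJ)/def2-SVP in the gas phase. A first single point on the optimised structures yields a 45.5 kcal/mol barrier in electronic energy above the reactant at its lowest located minimum at B3LYP/def2-SVP//B3LYP-D3(BJ)/def2-SVP in the gas phase. The second yields a 42.9 kcal/mol barrier in electronic energy above the reactant at its lowest located minimum at ωB97X-D/def2-SVP//B3LYP-D3(BJ)/def2-SVP in the gas phase. A third delivers a 43.3 kcal/mol barrier in electronic energy above the reactant at its lowest located minimum at M06-2X/6-311+G(d,p)//B3LYP-D3(BJ)/def2-SVP in the gas phase. The fourth delivers a 44.5 kcal/mol barrier in electronic energy above the reactant at its lowest located minimum at M06-2X/def2-TZVP//B3LYP-D3(BJ)/def2-SVP in the gas phase.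

The two ends of the step pose a question of their own: where does the product lie relative to the reactant? Between `C=C/C(=C\C=C/C)O[Si](C)(C)C` and `C=C/C=C\[C@H](C=C)O[Si](C)(C)C` the calculation has a reaction energy in electronic energy between the separate, relaxed molecules of the two sides at B3LYP-D3(BJ)/def2-SVP in the gas phase that comes to 14.1 kcal/mol. The single points, taken in the order used for the barriers, begin with a reaction energy in electronic energy between the separate, relaxed molecules of the two sides at B3LYP/def2-SVP//B3LYP-D3(BJ)/def2-SVP in the gas phase that comes to 14.4 kcal/mol. Next stands a reaction energy in electronic energy between the separate, relaxed molecules of the two sides at ωB97X-D/def2-SVP//B3LYP-D3(BJ)/def2-SVP in the gas phase that comes to 12.7 kcal/mol. The third entry is a reaction energy in electronic energy between the separate, relaxed molecules of the two sides at M06-2X/6-311+G(d,p)//B3LYP-D3(BJ)/def2-SVP in the gas phase that comes to 11.0 kcal/mol. The fourth is a reaction energy in electronic energy between the separate, relaxed molecules of the two sides at M06-2X/def2-TZVP//B3LYP-D3(BJ)/def2-SVP in the gas phase that comes to 11.7 kcal/mol.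

That leaves the shifts of the barrier, taken in the same order. On the dispersion term, at B3LYP-D3(BJ)/def2-SVP, in electronic energy, the D3(BJ) dispersion term lowers the barrier, counted from the reactant at its lowest located minimum, by 3.3 kcal/mol. For the second single point, set against B3LYP-D3(BJ)/def2-SVP, ωB97X-D/def2-SVP//B3LYP-D3(BJ)/def2-SVP moves the barrier, counted from the reactant at its lowest located minimum, by 0.6 kcal/mol, which counts as about the same, both in electronic energy in the gas phase. For the fourth, set against B3LYP-D3(BJ)/def2-SVP, M06-2X/def2-TZVP//B3LYP-D3(BJ)/def2-SVP raises the barrier, counted from the reactant at its lowest located minimum, by 2.3 kcal/mol, both in electronic energy in the gas phase.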